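Look at which groups sit on the ring atoms of this reaction as drawn: `C[C@@:1]1(c2ccncc2)[CH2:9][C:8](=O)[O:4]1>>C[C:1](c1ccncc1)=[CH2:9].O=[C:8]=[O:4]`. As drawn, from left to right, this step is a loss of carbon dioxide from a beta-lactone ([2+2] cycloreversion to an alkene). What is the reactant? It is a lactone whose ring holds four atoms: C1, C9, C8 and O4. Which groups sit on C1? This carbon carries a methyl group and a pyridine ring, joined through the ring carbon opposite the pyridine nitrogen, and its two remaining bonds are the ring bonds to O4 and C9. C1 bears no hydrogen, and with four different neighbours it is the stereocentre of the molecule. And next door? C9 is a methylene group with its two hydrogens, standing between C1 and C8. C8 is the carbonyl carbon: it bears a double-bonded oxygen, which has no label, and single bonds to C9 and O4. O4 is the ring oxygen, joined to C1 and C8 alone.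

Which bonds must change? Two ring bonds, opposite each other in the ring, break: C9-C8 breaks, and C1-O4 breaks. Of the other two ring bonds, C9-C1 rises to a double bond, and O4-C8 rises to a double bond. Does anything change outside the ring? No: the methyl group, the pyridine ring and the carbonyl bond on C8 appear on the right with the same atoms attached. Two molecules result: the alkene `[CH2:9]=[C:1](C)c1ccncc1`, in which C1 has three neighbours and the pyridine ring stands on the new double bond, and carbon dioxide `O=[C:8]=[O:4]`, in which C8 bears two oxygens and nothing else.

B3LYP-D3(BJ)/def2-SVP, gas phase, for energies, geometries and harmonic frequencies alike; in this class one molecule passes through the saddle point, and both barriers count from the reactant at its lowest located minimum. Added here is the change in zero-point energy, the energy that a molecule's vibrations keep even at absolute zero. A correction of -2.4 kcal/mol leads from 33.8 kcal/mol in electronic energy to 31.4 kcal/mol with zero-point energy. 170 reactions counted for the class: a median correction of -2.4 kcal/mol, four in five between -2.8 kcal/mol and -2.0 kcal/mol. Among these reactions a correction of -2.4 kcal/mol brought the electronic barrier to the one with zero-point energy, within a margin of 0.4 kcal/mol, in at least four cases in five. Here: 33.8 kcal/mol less 2.4 kcal/mol leaves 31.4 kcal/mol, against 31.4 kcal/mol computed: 0.0 kcal/mol apart, inside the margin.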